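`C[c:9]1[n:3][n:5](C)c[cH:4]1`

Student: If a paper quotes a barrier for this hydrogen shift, how much does that number depend on the level at which it was evaluated?

Tutor: Begin with the ring of atoms in which the bonds change. At the saddle point the reacting atoms form a ring of three atoms: C4, C9 and the hydrogen H4 that travels between them. Read the rest off the structures. The reactant `C[c:9]1[n:3][n:5](C)c[cH:4]1` is a five-membered ring with two neighbouring nitrogens, N3 and N5. N5 carries a methyl group, C9 carries the other methyl group, and C4 sits next to C9 and holds the former H4. In the product `C[C@@H:9]1[N-:3][N:5](C)C=[C+:4]1` the hydrogen stands on C9. The bond C4-H4 breaks and the bond C9-H4 forms, both in the same step. As drawn, C4 is left with a positive formal charge and N3 takes a negative one. C9 now bears four substituents and is a stereocentre.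

The saddle point and the minima on both sides of it were optimised at B3LYP-D3(BJ)/def2-SVP. Every other level is a single point on those structures. Two questions are open. How high is the climb at each level? How far does each number stand from that of the geometry's own level?

A convention comes before any energy: energies are given in electronic energy at B3LYP-D3(BJ)/def2-SVP in the gas phase, unless something else is named, and a barrier is counted from the minimum at the reactant end of the path. For the geometry's own level the calculation gives a barrier of 86.8 kcal/mol in electronic energy above the minimum at the reactant end of the path at B3LYP-D3(BJ)/def2-SVP in the gas phase. Next, with the same basis set, the calculation gives a barrier of 87.0 kcal/mol in electronic energy above the minimum at the reactant end of the path at B3LYP/def2-SVP//B3LYP-D3(BJ)/def2-SVP in the gas phase. Then come the two levels with the other basis set. One of them yields a barrier of 85.8 kcal/mol in electronic energy above the minimum at the reactant end of the path at M06-2X/def2-TZVP//B3LYP-D3(BJ)/def2-SVP in the gas phase. From the other the calculation gives a barrier of 84.0 kcal/mol in electronic energy above the minimum at the reactant end of the path at ωB97M-V/def2-TZVP//B3LYP-D3(BJ)/def2-SVP in the gas phase.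

What of the energy of the product end? Taking the levels in the same order, the calculation gives an 83.4 kcal/mol reaction energy in electronic energy between the minima at the two ends of the path at B3LYP-D3(BJ)/def2-SVP in the gas phase. After it stands an 83.7 kcal/mol reaction energy in electronic energy between the minima at the two ends of the path at B3LYP/def2-SVP//B3LYP-D3(BJ)/def2-SVP in the gas phase. The third level yields an 83.0 kcal/mol reaction energy in electronic energy between the minima at the two ends of the path at M06-2X/def2-TZVP//B3LYP-D3(BJ)/def2-SVP in the gas phase, and the fourth yields an 80.9 kcal/mol reaction energy in electronic energy between the minima at the two ends of the path at ωB97M-V/def2-TZVP//B3LYP-D3(BJ)/def2-SVP in the gas phase.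

Now your question proper, the shifts of the barrier against the geometry's own level, again in that order. Going from B3LYP-D3(BJ)/def2-SVP to B3LYP/def2-SVP//B3LYP-D3(BJ)/def2-SVP, in electronic energy in the gas phase, moves the barrier, counted from the minimum at the reactant end of the path, by 0.2 kcal/mol, which counts as about the same. Going from B3LYP-D3(BJ)/def2-SVP to M06-2X/def2-TZVP//B3LYP-D3(BJ)/def2-SVP, in electronic energy in the gas phase, moves the barrier, counted from the minimum at the reactant end of the path, by 1.0 kcal/mol, which counts as about the same. Going from B3LYP-D3(BJ)/def2-SVP to ωB97M-V/def2-TZVP//B3LYP-D3(BJ)/def2-SVP, in electronic energy in the gas phase, lowers the barrier, counted from the minimum at the reactant end of the path, by 2.8 kcal/mol.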